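In `C[C:2](=[CH2:8])[CH-:6][N+:7](c1ccccc1Cl)=[CH2:5]>>C[C:2]1=[CH:6][N:7](c2ccccc2Cl)[CH2:5][CH2:8]1`, the reacting ends C5 and C8 are both unsubstituted methylene carbons, a methyl group sits on C2, the atom next to C8, and an ortho-chlorophenyl group sits on N7, the atom next to C5.

The step drawn here, read from left to right, is a 1,5-electrocyclisation of a C-vinyl azomethine ylide.

The reactant is an open chain of five atoms in the order C8, C2, C6, N7, C5, with the methyl and aryl groups as its branches. It is neutral overall yet carries two formal charges on adjacent atoms: the positive one on N7 and the negative one on C6, a carbon bearing one hydrogen. Two double bonds are drawn in this chain, C2-C8 at one end and N7-C5 at the other. The product is a five-membered ring made up of C2, C6, N7, C5 and C8, and no atom in it carries a formal charge. C5-C8 is the one new bond, and it closes the ring between the two ends of the chain. No bond breaks outright. C2-C8 drops to a single bond, and N7-C5 drops to a single bond as well. C6-C2 rises to a double bond, the only one in the ring. This ring double bond has the methyl group at its C2 end and the aryl-bearing nitrogen N7 at its C6 end.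

The class is one in which one molecule becomes another; both reaction energies are taken between the reactant and the product, each at its lowest located minimum, the reactant side's energy being taken off the product side's; geometries, harmonic frequencies and energies are all computed at B3LYP-D3(BJ)/def2-SVP in the gas phase; free energies are for ideal gases at 298.15 K, each species at 1 atm. For this step the calculation gives a reaction energy of -44.4 kcal/mol in electronic energy and of -40.9 kcal/mol in free energy: its correction is +3.5 kcal/mol. +1.8 kcal/mol is the entropy term by itself: with the count of molecules unchanged, translation carries over and rotation nearly so; the rest of the correction, +1.7 kcal/mol, is zero-point energy and thermal enthalpy. Whatever the class, over 14,077 computed steps in which one molecule becomes another, the largest with 26 non-hydrogen atoms, the median correction is 0.0 kcal/mol, four in five from -1.7 kcal/mol to +2.8 kcal/mol; for any such step of a class not counted here the electronic reaction energy stands as the estimate; margin 2.8 kcal/mol. Narrowed to this class (124 counted steps) the median correction is +2.7 kcal/mol and four in five fall between +2.1 kcal/mol and +3.2 kcal/mol; this step's own correction lies over that range. For a further step of the class: add 2.7 kcal/mol to its electronic reaction energy to obtain the one in free energy; margin 0.6 kcal/mol, that range's farthest reach from its median; a margin here is on the correction alone, not on the reaction energy's own accuracy. Worked on this step, the rule by the count of molecules keeps -44.4 kcal/mol; computed: -40.9 kcal/mol; 3.5 kcal/mol apart, outside the count's margin of 2.8 kcal/mol. The class's rule yields -44.4 kcal/mol plus 2.7 kcal/mol, that is -41.7 kcal/mol, and leaves 0.8 kcal/mol to the computed -40.9 kcal/mol: outside the class's margin of 0.6 kcal/mol; the nearer estimate is the class's.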